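The difluoromethyl member is drawn as `FC(F)[CH2:7][OH:6].COC[C:8](C)=[O:3]>>FC(F)[CH:7]=[O:6].COC[C@H:8](C)[OH:3]`, and the cyclopropyl member as `C1CC1[CH2:7][OH:6].COC[C:8](C)=[O:3]>>C1CC1[CH:7]=[O:6].COC[C@@H:8](C)[OH:3]`. Each of the two reactions drawn here, read from left to right, is an uncatalysed transfer of two hydrogens from an alcohol to a carbonyl group.

What stays the same in both reactions is the ketone, methoxyacetone, in which C8 is double-bonded to O3 and also carries a methyl group and a methoxymethyl group. Each member's other partner is a primary alcohol: C7 carries O6, which bears H6, and two hydrogens, one of them H7. The bond changes are the same in both members: H7-C8 and H6-O3 form, H7-C7 and O6-H6 break, C7-O6 rises to a double bond, and C8-O3 drops to a single bond. The one group that is changed is the remaining substituent on C7: a difluoromethyl group in the difluoromethyl member and a cyclopropyl group in the cyclopropyl member. The cyclopropyl group is a three-membered carbon ring. In both members this group is bonded directly to C7, one of the reacting atoms. The products of the difluoromethyl member are difluoroacetaldehyde and a secondary alcohol in which C8 carries the former H7 and O3 carries the former H6. The cyclopropyl member gives cyclopropanecarbaldehyde and that same secondary alcohol, with C8 drawn in the opposite configuration; the two drawn forms of this alcohol are mirror images, and each reaction gives both.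

Both members' barriers are counted from the separated molecules; the geometries come from the gas phase for both media; the kind of energy and the level stay the same throughout: electronic energy, at B3LYP-D3(BJ)/def2-SVP; gaps of 1.0 kcal/mol or less are left uncalled. The barriers in the gas phase are 22.0 kcal/mol for the difluoromethyl member and 18.7 kcal/mol for the cyclopropyl member: the two lie 3.3 kcal/mol apart, and the cyclopropyl member has the lower barrier. In a conductor-like polarizable continuum model of acetonitrile the barrier is 25.0 kcal/mol for the difluoromethyl member and 20.7 kcal/mol for the cyclopropyl member; between the two lies a gap of 4.3 kcal/mol, the cyclopropyl member being the lower. The difluoromethyl member's barrier moves by +3.0 kcal/mol from the gas phase to the conductor-like model of acetonitrile, the cyclopropyl member's by +2.0 kcal/mol; the gap between the two, counted as the cyclopropyl member's barrier less the difluoromethyl member's, changes from -3.3 kcal/mol to -4.3 kcal/mol, by 1.0 kcal/mol. Among 257 counted pairs that 234 reactions of the class form, 2.4 kcal/mol is the median size of a barrier's move and 0.4 kcal/mol that of a gap's; eight of ten gaps move by 0.9 kcal/mol or less; of the 139 pairs with a called gap in the gas phase the order is the same in the conductor-like model of acetonitrile for 114, the other way round for none and too close to call for 25; this pair is one of those counted. For a further pair of this class, the gap in the conductor-like model of acetonitrile is usually found within 0.9 kcal/mol of the gap in the gas phase; the barriers themselves move at least twice as far: 2.4 kcal/mol in the median against 0.4 kcal/mol; how true the continuum model is lies outside these numbers. With 1.0 kcal/mol, the move of this pair's gap lies beyond the allowance of 0.9 kcal/mol; the pair's order holds: the cyclopropyl member has the lower barrier in the gas phase and in the conductor-like model of acetonitrile.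

How often such an estimate holds was counted on some computed cases of the class; for further cases it may hold less often.

Outside that comparison, on the same geometries, the more reliable ωB97M-V/def2-TZVP gives gas-phase barriers of 32.8 kcal/mol for the difluoromethyl member and 28.2 kcal/mol for the cyclopropyl member.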